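`CC[N:8]=[N+:1]=[N-:2].CC(=O)OCC[C:7]#[CH:3]`

I start with what hangs on each reacting atom. An ethyl group sits on N8, one end of a chain of three nitrogens: N8, N1, N2. N2 is the other end of that chain and carries no group. In the second molecule, C3 and C7 share a triple bond. C3 carries a hydrogen. C7 carries a chain of two methylene groups that ends in the acetate ester. Neither molecule has a ring.

I write the step out: `CC[N:8]=[N+:1]=[N-:2].CC(=O)OCC[C:7]#[CH:3]>>CC[n:8]1[n:1][n:2][c:7](CCOC(C)=O)[cH:3]1`

As drawn, from left to right, this step is a 1,3-dipolar cycloaddition of an azide to an alkyne.

I read the product side next. N8 is now bound to C3, and N2 is bound to C7. So two new bonds form, N8-C3 and N2-C7. The ethyl group stays on N8. The chain with the ester stays on C7, and the hydrogen stays on C3. The product holds a five-membered ring of N8, N1, N2, C7 and C3.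

Now the calculation. The saddle point and the minima on both sides were optimised at B3LYP-D3(BJ)/def2-SVP. At the saddle point the reacting atoms form a ring of five atoms. Every other level is a single point on those geometries. So I have three questions. What does each other level do to the barrier? How high is the barrier at each level? What is the reaction energy at each level?

I fix the convention before I write any energy: unless the sentence names something else, read every energy as electronic energy at B3LYP-D3(BJ)/def2-SVP in the gas phase and every barrier as measured from the separated molecules.

I take the shifts in order, and I begin with the basis set. From B3LYP-D3(BJ)/def2-SVP to B3LYP-D3(BJ)/def2-TZVP//B3LYP-D3(BJ)/def2-SVP the barrier, counted from the separated molecules, rises by 5.1 kcal/mol; both barriers are in electronic energy in the gas phase. Next I change the functional and keep the basis set. From B3LYP-D3(BJ)/def2-SVP to ωB97X-D/def2-SVP//B3LYP-D3(BJ)/def2-SVP the barrier, counted from the separated molecules, rises by 4.4 kcal/mol; both barriers are in electronic energy in the gas phase. My last level differs in both parts of its name. From B3LYP-D3(BJ)/def2-SVP to B3LYP/6-31G(d)//B3LYP-D3(BJ)/def2-SVP the barrier, counted from the separated molecules, rises by 7.4 kcal/mol; both barriers are in electronic energy in the gas phase.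

Now I want the barriers themselves. My starting point is a barrier that comes to 12.1 kcal/mol in electronic energy above the separated molecules at B3LYP-D3(BJ)/def2-SVP in the gas phase. With the basis set changed, I write down a barrier that comes to 17.2 kcal/mol in electronic energy above the separated molecules at B3LYP-D3(BJ)/def2-TZVP//B3LYP-D3(BJ)/def2-SVP in the gas phase. The step with the other functional has a barrier that comes to 16.5 kcal/mol in electronic energy above the separated molecules at ωB97X-D/def2-SVP//B3LYP-D3(BJ)/def2-SVP in the gas phase. My last entry is a barrier that comes to 19.5 kcal/mol in electronic energy above the separated molecules at B3LYP/6-31G(d)//B3LYP-D3(BJ)/def2-SVP in the gas phase.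

The reaction energy is still open, and I keep the same order. I begin with a reaction energy of -77.2 kcal/mol in electronic energy between the separate, relaxed molecules of the two sides at B3LYP-D3(BJ)/def2-SVP in the gas phase. The basis set comes next, and the calculation has a reaction energy of -68.3 kcal/mol in electronic energy between the separate, relaxed molecules of the two sides at B3LYP-D3(BJ)/def2-TZVP//B3LYP-D3(BJ)/def2-SVP in the gas phase. For the other functional I note a reaction energy of -84.0 kcal/mol in electronic energy between the separate, relaxed molecules of the two sides at ωB97X-D/def2-SVP//B3LYP-D3(BJ)/def2-SVP in the gas phase. I close the list with a reaction energy of -70.2 kcal/mol in electronic energy between the separate, relaxed molecules of the two sides at B3LYP/6-31G(d)//B3LYP-D3(BJ)/def2-SVP in the gas phase.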